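The reactant, `C[C:5](=O)[C@:1]1(C)[CH:6]=[CH:3][C:8](c2ccco2)=[CH:9]1`, is a five-membered carbon ring with one quaternary centre. C1 carries a methyl group and an acetyl group, bound through its carbonyl carbon C5. The ring neighbours of C1 are C6 and C9, each with one hydrogen. C6 is double-bonded to C3 and C9 is double-bonded to C8. C8 carries a furyl ring, joined at the carbon next to the furan oxygen. C9 therefore stands directly beside the furyl-bearing carbon, and C3 separates C6 from it.

Where can the acetyl group go? It leaves C1 on both paths, and C5-C1 breaks in each. The paths part at the carbon that takes it up.

The shift to the remote carbon runs as `C[C:5](=O)[C@:1]1(C)[CH:6]=[CH:3][C:8](c2ccco2)=[CH:9]1>>C[C:5](=O)[C@H:6]1[C:1](C)=[CH:9][C:8](c2ccco2)=[CH:3]1`. Here C5-C6 forms, C1-C9 rises to a double bond, C3-C8 rises to a double bond, C6-C3 drops to a single bond and C8-C9 drops to a single bond. In this product the acetyl group sits on C6, between the methyl-bearing C1 and C3.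

The shift towards the group runs as `C[C:5](=O)[C@@:1]1(C)[CH:6]=[CH:3][C:8](c2ccco2)=[CH:9]1>>C[C:5](=O)[C@H:9]1[C:1](C)=[CH:6][CH:3]=[C:8]1c1ccco1`. Here C5-C9 forms, C1-C6 rises to a double bond, C8-C3 rises to a double bond, C9-C8 drops to a single bond and C3-C6 drops to a single bond. In this product the acetyl group sits on C9, between the methyl-bearing C1 and the furyl-bearing C8. The reactants drawn for the two paths are mirror images, and either enantiomer can take either path.

How high should each barrier be, judging from the drawings alone? The forecaster pictured the ring at the transition state as a five-carbon array with partial negative charge at both ends and at the middle carbon. For the remote shift the forecaster reasoned that the middle carbon would be C8, where the furyl ring could spread that charge. For the shift towards the group the forecaster reasoned that C8 would fall on a node and that the furyl ring would do little. The forecaster argued that the acetyl group on C9 would press on the furyl ring and twist one of the two. The forecaster expected that the shift to the remote carbon would have the lower barrier.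

Unless something else is named, an energy here is an electronic energy at ωB97M-V/def2-TZVP on geometries from B3LYP-D3(BJ)/def2-SVP in the gas phase, and a barrier is counted from the reactant at its lowest located minimum. The blind forecast that the shift to the remote carbon path would have the lower barrier does not hold: the barrier in electronic energy above the reactant at its lowest located minimum at ωB97M-V/def2-TZVP//B3LYP-D3(BJ)/def2-SVP in the gas phase on the shift towards the group path, 21.6 kcal/mol, and that on the shift to the remote carbon path, 22.3 kcal/mol, are about the same.

How far apart do the two barriers lie? The barrier in electronic energy above the reactant at its lowest located minimum at ωB97M-V/def2-TZVP//B3LYP-D3(BJ)/def2-SVP in the gas phase of the shift to the remote carbon path and that of the shift towards the group path lie 0.7 kcal/mol apart, which counts as about the same. The shift towards the group path and the shift to the remote carbon path lie too close to name a winner.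

Where on the path do the saddle points stand, and how far have the bonds changed there? The bond orders are of Wiberg's kind, in the IAO basis and the charges are IAO charges, at B3LYP-D3(BJ)/def2-SVP. Along the reaction coordinate, the transition state is central in both paths. Set side by side, the two paths are about the same in the mean share of their change in bond order that the two forming and breaking bonds have made, the charge on C5 and the charge on C1, all at the transition state.

What differs between them? One place to look is how evenly the change is spread over the bonds, and the calculation has a synchronicity of 0.86 at the transition state of the shift to the remote carbon path, beside a synchronicity of 0.91 at the transition state of the shift towards the group path. Another is the ring carbon that takes up the acetyl group, which carries -0.15 e on C6 at the transition state of the shift to the remote carbon path, beside -0.16 e on C9 at the transition state of the shift towards the group path.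

What of the two products, each set against the reactant? The reaction energy in electronic energy between the separate, relaxed molecules of the two sides at ωB97M-V/def2-TZVP//B3LYP-D3(BJ)/def2-SVP in the gas phase on the shift towards the group path, -4.3 kcal/mol, is lower than that on the shift to the remote carbon path, -2.4 kcal/mol.

And how do the barriers look at the level of the geometries themselves? The barrier in electronic energy above the reactant at its lowest located minimum at B3LYP-D3(BJ)/def2-SVP in the gas phase on the shift to the remote carbon path, 19.4 kcal/mol, is higher than that on the shift towards the group path, 18.3 kcal/mol.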